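`C[c:3]1[n:7][cH:11][cH:10][n:1][n:6]1.CS[CH:5]=[CH2:4]>>CS[C@@H:5]1[C@:3]2(C)[N:7]=[CH:11][C@@H:10]([N:1]=[N:6]2)[CH2:4]1`

`c1ccc(-[c:3]2[n:7][cH:11][cH:10][n:1][n:6]2)cc1.CS[CH:5]=[CH2:4]>>CS[C@@H:5]1[C@:3]2(c3ccccc3)[N:7]=[CH:11][C@@H:10]([N:1]=[N:6]2)[CH2:4]1`

Taken from left to right as drawn, each of the two reactions is a Diels-Alder reaction of an azine with an alkene or allene.

Same in both: the alkene partner, with a methylthio group on C5 and C4 as its methylene end, and the azine ring, read around as C3, N7, C11, C10, N1, N6. Left-hand side of each member: those two separate molecules. Right-hand side of each: one bicyclic molecule, with C3 and C10 as bridgeheads, linked by three two-atom bridges, N7-C11, N6-N1 and C5-C4.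

New on the right: C3-C5 and C10-C4, two bonds the left-hand side lacks. C5-C4 drops to a single bond. In the ring, C3-N6, C3-N7, N1-C10 and C11-C10 each drop to a single bond. N6-N1 rises to a double bond, and N7-C11 rises to a double bond. Nothing is cut outright: what is gone from the left-hand side is multiple-bond character, and no pair of bonded atoms comes apart.

The one group that changes is the one on C3: a methyl group in the methyl member, and in the phenyl member a phenyl group, joined through one of its ring carbons. On the left-hand side it stands on the ring carbon C3, between N6 and N7. On the right-hand side it stands on the bridgehead C3, directly on an end of the new bond C3-C5, with C5 and its methylthio group one atom along. C10, the ring atom of the other new bond, stands opposite C3 in the ring, three bonds from it either way round.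

Reactants and products keep the structures optimised at B3LYP-D3(BJ)/def2-SVP, where their harmonic frequencies are computed as well; reaction energies are ranked with their signs, the more negative being the lower, and not ranked at 1.0 kcal/mol or less apart; a reaction energy is, for both members, the difference between the separate, relaxed molecules of the two sides, left-hand side subtracted from right-hand side; the level B3LYP-D3(BJ)/def2-SVP and the gas phase are common to the four reaction energies; in the zero-point-corrected energy each molecule's electronic energy is raised by the zero-point energy of its harmonic vibrations.

In electronic energy the reaction energy of the methyl member is -12.6 kcal/mol and that of the phenyl member -10.8 kcal/mol: the methyl member is lower in reaction energy by 1.8 kcal/mol.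

The methyl member's reaction energy in the zero-point-corrected energy amounts to -8.4 kcal/mol, the phenyl member's to -7.0 kcal/mol; the methyl member's reaction energy is the lower of the two, by 1.4 kcal/mol.

The difference, the phenyl member's reaction energy less the methyl member's, is itself a reaction energy: that of a formal exchange, the phenyl member's reaction run forwards and the methyl member's run backwards.

The step from electronic energy to the zero-point-corrected energy changes the reaction energy of the methyl member by +4.2 kcal/mol and that of the phenyl member by +3.8 kcal/mol; that takes the difference from +1.8 kcal/mol to +1.4 kcal/mol: a change of 0.4 kcal/mol.

Within the class (319 counted pairs from 277 reactions), one reaction energy shifts by 4.3 kcal/mol and a pair's difference by 0.3 kcal/mol (median sizes); in eight pairs out of ten the difference changes by 0.6 kcal/mol at most; a lower member is named in electronic energy in 233 pairs; in the zero-point-corrected energy that member stays lower in 214, gives way in none, and the call is too close in 19; this pair is one of the pairs counted for the class.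

In the case of one more pair from this class, carry the difference in electronic energy over unchanged; eight times out of ten the difference in the zero-point-corrected energy lies within 0.6 kcal/mol of that; the lower member stays the lower in 214 of 233 pairs that can be ranked; a difference changes by 0.3 kcal/mol in the median, a reaction energy on its own shifts by 4.3 kcal/mol: at least twice as much; what is measured is the change of the kind of energy, not the error of the harmonic treatment.

Held against that rule, this pair's difference changes by 0.4 kcal/mol, within the rule's 0.6 kcal/mol; the methyl member stays the lower member, in electronic energy and in the zero-point-corrected energy.

How often such an estimate holds was counted on some computed cases of the class; for further cases it may hold less often.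

With the geometries unchanged, a better level, ωB97M-V/def2-TZVP, gives electronic reaction energies of -15.5 kcal/mol for the methyl member and -16.1 kcal/mol for the phenyl member. By those values the two reaction energies are too close to rank. With zero-point energy, by the same corrections as above, they become -11.3 kcal/mol for the methyl member and -12.3 kcal/mol for the phenyl member, so there the two reaction energies are too close to rank.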